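I start with the drawing: `Cl/[C:2]([CH:4]=[CH2:6])=[CH:3]\CCC/[CH:7]=[CH:9]/Cl>>Cl[C:2]1=[CH:4][CH2:6][C@H:9](Cl)[C@H:7]2CCC[C@@H:3]12`. C2 carries a chlorine and sits next to C3 and C4. C9 carries the other chlorine. C6 is a methylene end, joined to C4. A chain of three methylene groups links C3 to C7, so both reacting parts belong to one molecule. Two new bonds have to form: C6-C9 and C3-C7. C2-C3 drops to a single bond. C4-C2 rises to a double bond. C6-C4 and C9-C7 each drop to a single bond. The product as drawn holds a six-membered ring that shares a bond with a five-membered ring. As drawn, from left to right, this step is an intramolecular Diels-Alder reaction.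

Now I fix the structures. The saddle point and the minima on both sides were optimised at B3LYP-D3(BJ)/def2-SVP in the gas phase. Every other level I use is a single point on those same geometries. How high is the barrier at each level? How far apart do the levels put it? How large is the reaction energy at each? Unless something else is named, barriers are counted from the reactant at its lowest located minimum and given in electronic energy, in the gas phase, at B3LYP-D3(BJ)/def2-SVP.

I take the shifts one functional after another. I begin with the same functional and another basis set. With B3LYP-D3(BJ)/def2-SVP as the reference, B3LYP-D3(BJ)/6-31G(d)//B3LYP-D3(BJ)/def2-SVP moves the barrier, counted from the reactant at its lowest located minimum, by no more than 0.7 kcal/mol, in electronic energy in the gas phase: the two values count as about the same. Now I change the functional. With B3LYP-D3(BJ)/def2-SVP as the reference, PBE0-D3(BJ)/def2-SVP//B3LYP-D3(BJ)/def2-SVP gives a barrier, counted from the reactant at its lowest located minimum, that is 2.4 kcal/mol lower, in electronic energy in the gas phase. One more functional remains, with two basis sets. With B3LYP-D3(BJ)/def2-SVP as the reference, ωB97X-D/6-311+G(d,p)//B3LYP-D3(BJ)/def2-SVP gives a barrier, counted from the reactant at its lowest located minimum, that is 4.3 kcal/mol higher, in electronic energy in the gas phase. I write that down and go on to its partner. With B3LYP-D3(BJ)/def2-SVP as the reference, ωB97X-D/def2-SVP//B3LYP-D3(BJ)/def2-SVP gives a barrier, counted from the reactant at its lowest located minimum, that is 3.4 kcal/mol higher, in electronic energy in the gas phase.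

Now I want the barriers themselves, in that same order. In the calculation, keeping the structures of the saddle point and of the minima on both sides as B3LYP-D3(BJ)/def2-SVP gave them, the barrier in electronic energy above the reactant at its lowest located minimum in the gas phase is 25.3 kcal/mol at B3LYP-D3(BJ)/def2-SVP, 24.6 kcal/mol at B3LYP-D3(BJ)/6-31G(d), 22.9 kcal/mol at PBE0-D3(BJ)/def2-SVP, 24.3 kcal/mol at PBE0-D3(BJ)/def2-TZVP, 29.6 kcal/mol at ωB97X-D/6-311+G(d,p) and 28.7 kcal/mol at ωB97X-D/def2-SVP.

That leaves the product end of the step, and I keep the order of levels. I begin from a -37.1 kcal/mol reaction energy between the reactant and the product, each at its lowest located minimum, in electronic energy at B3LYP-D3(BJ)/def2-SVP in the gas phase. Beside it I set a -38.7 kcal/mol reaction energy between the reactant and the product, each at its lowest located minimum, in electronic energy at B3LYP-D3(BJ)/6-31G(d)//B3LYP-D3(BJ)/def2-SVP in the gas phase. Then comes a -47.5 kcal/mol reaction energy between the reactant and the product, each at its lowest located minimum, in electronic energy at PBE0-D3(BJ)/def2-SVP//B3LYP-D3(BJ)/def2-SVP in the gas phase. I note a -43.9 kcal/mol reaction energy between the reactant and the product, each at its lowest located minimum, in electronic energy at PBE0-D3(BJ)/def2-TZVP//B3LYP-D3(BJ)/def2-SVP in the gas phase. Next stands a -42.8 kcal/mol reaction energy between the reactant and the product, each at its lowest located minimum, in electronic energy at ωB97X-D/6-311+G(d,p)//B3LYP-D3(BJ)/def2-SVP in the gas phase. I close with a -45.6 kcal/mol reaction energy between the reactant and the product, each at its lowest located minimum, in electronic energy at ωB97X-D/def2-SVP//B3LYP-D3(BJ)/def2-SVP in the gas phase.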